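Let us start with what sits on the reacting atoms. In `Fc1cccc([C:7]#[N+:3][O-:6])c1` the carbon C7 carries the fluorophenyl ring on one side and is triply bonded to N3 on the other; N3 bears the formal positive charge and O6, at the end of the chain, the negative one. In `O=C[C:9](Cl)=[CH2:5]` the alkene carbon C9 carries both a chlorine and the aldehyde group, while its neighbour C5 is a plain methylene end with nothing but hydrogens on it.

Now we draw the product, `O=C[C@:9]1(Cl)[C:7](c2cccc(F)c2)=[N:3][O:6][CH2:5]1`. Two bonds form: C7-C9 is a new bond and O6-C5 is a new bond. C7-N3 drops to a double bond, and C9-C5 drops to a single bond. The heterocycle in the drawn product has five members, and C9 ends up as a quaternary stereocentre holding chlorine, the aldehyde group, C7 and C5.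

At the saddle point the reacting atoms form a ring of five atoms, and the aldehyde carbonyl group is s-cis to the reacting C9-C5 double bond. That saddle point and the minima on both sides of it were optimised at B3LYP-D3(BJ)/def2-SVP in the gas phase; each further level we write on the board is a single point on those structures.

What do we want to know? How high is the barrier at the geometry's own level? What does each of the three further levels make of the same saddle point? And by how much does each of them differ from the first?

Our convention for the board is this: energies are given in electronic energy at B3LYP-D3(BJ)/def2-SVP in the gas phase, unless something else is named, and a barrier is counted from the separated molecules.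

For the approach of the two molecules, the calculation finds a barrier of 7.8 kcal/mol in electronic energy above the separated molecules at B3LYP-D3(BJ)/def2-SVP in the gas phase. Next on the board comes a barrier of 15.5 kcal/mol in electronic energy above the separated molecules at B3LYP/6-31G(d)//B3LYP-D3(BJ)/def2-SVP in the gas phase. Below it we write a barrier of 7.8 kcal/mol in electronic energy above the separated molecules at PBE0-D3(BJ)/def2-SVP//B3LYP-D3(BJ)/def2-SVP in the gas phase. The fourth entry is a barrier of 11.8 kcal/mol in electronic energy above the separated molecules at M06-2X/6-311+G(d,p)//B3LYP-D3(BJ)/def2-SVP in the gas phase.

Then the reaction energies, in the same order. Ring closure comes out with a -39.5 kcal/mol reaction energy in electronic energy between the separate, relaxed molecules of the two sides at B3LYP-D3(BJ)/def2-SVP in the gas phase. We add a -33.5 kcal/mol reaction energy in electronic energy between the separate, relaxed molecules of the two sides at B3LYP/6-31G(d)//B3LYP-D3(BJ)/def2-SVP in the gas phase. After that stands a -45.7 kcal/mol reaction energy in electronic energy between the separate, relaxed molecules of the two sides at PBE0-D3(BJ)/def2-SVP//B3LYP-D3(BJ)/def2-SVP in the gas phase. The column ends with a -44.3 kcal/mol reaction energy in electronic energy between the separate, relaxed molecules of the two sides at M06-2X/6-311+G(d,p)//B3LYP-D3(BJ)/def2-SVP in the gas phase.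

Now the differences against the geometry's own level. In electronic energy in the gas phase, the change from B3LYP-D3(BJ)/def2-SVP to B3LYP/6-31G(d)//B3LYP-D3(BJ)/def2-SVP raises the barrier, counted from the separated molecules, by 7.7 kcal/mol. In electronic energy in the gas phase, the change from B3LYP-D3(BJ)/def2-SVP to PBE0-D3(BJ)/def2-SVP//B3LYP-D3(BJ)/def2-SVP moves the barrier, counted from the separated molecules, by 0.1 kcal/mol, which counts as about the same. In electronic energy in the gas phase, the change from B3LYP-D3(BJ)/def2-SVP to M06-2X/6-311+G(d,p)//B3LYP-D3(BJ)/def2-SVP raises the barrier, counted from the separated molecules, by 4.0 kcal/mol.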